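On seeing `CC#N` and `CC(O)ON` side by side with the product `C/C(=N/C(C)O)ON`, the forecaster thought of an insertion of the nitrile triple bond into a carbon-oxygen single bond. The labelled reaction is `C[C:5]#[N:9].C[CH:1](O)[O:7]N>>C/[C:5](=[N:9]/[CH:1](C)O)[O:7]N`. As drawn, C1 is the carbon that bears a methyl group, a hydroxyl group and the aminooxy oxygen O7; C5 is the nitrile carbon and N9 the nitrile nitrogen. Between reactants and product, C1-N9 forms, O7-C5 forms and C1-O7 breaks. The four reacting atoms make up a ring of four atoms at the transition state.

The forecaster reasoned that an exchange of a single bond and a multiple bond within so small a ring should be costly. It reasoned further that the nitrile would have to bend out of its linear shape, and that this bending should add to the cost. The forecaster argued that the hydroxyl group on C1 could support positive charge there, so that some relief was expected. The forecaster pictured the transition state as a cationic carbon paired with an aminooxy anion. In the forecaster's view such a separation of charge should remain expensive without a surrounding medium, and the aminooxy oxygen should be a poor leaving group without help from an acid. From these considerations a high barrier was expected.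

On the position of the transition state, the forecaster reasoned that the product would trade one multiple-bond component of the nitrile for a single bond. The forecaster concluded that the two sides should therefore be close in energy, and that the transition state should be central.

For the geometry, the forecaster assumed that the lone pair on N9 would engage the cationic C1 readily, so that the contact between them should be partly formed. The forecaster thought that O7 would have to swing over to C5. It reasoned that C5 should become a good site for attack only once the nitrogen was engaged, so that the oxygen-carbon distance was expected to be the longer of the two new contacts.

The energies are electronic energies at B3LYP-D3/TZVP in the gas phase, each side as the set optimised it, each molecule on its own: the energies and the saddle point come from the RGD1 data set, which assigned the saddle point to this reaction with a trained classifier and reports no path followed from it at a DFT level. Ours are the bond orders (Wiberg, IAO basis) and the IAO charges, at B3LYP-D3(BJ)/def2-SVP on the set's geometries.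

The geometry of the four-atom ring comes next, one new contact at a time. The optimised saddle point has C1-N9 at 2.47 Å at the transition state. On this nitrogen contact, the forecast of 1.75 Å for C1-N9 came out 0.72 Å too short. The other new contact appears as O7-C5 at 1.63 Å. The forecast of 1.95 Å for O7-C5 came out 0.32 Å too long. The breaking bond is found as C1-O7 at 2.30 Å, and C1-O7 at the transition state, 2.30 Å, is longer than O7-C5, 1.63 Å.

The bond orders describe the same picture in another measure. Among the two new bonds, the bond order of C1-N9 at the transition state, 0.24, is smaller than that of O7-C5, 0.61. The nitrile bond itself shows up as C5-N9 with a bond order of 2.28 at the transition state. Expressed as shares of the change between reactants and product, C1-N9 stands at 24% of its change in bond order, and O7-C5 stands at 60% of its change in bond order. For the bond that breaks, C1-O7 stands at 76% of its change in bond order. On average the three forming and breaking bonds stand at 53% of their change in bond order. As to where the saddle point stands between the two sides, the blind forecast that the transition state would be central holds: the saddle point is central.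

The energies close the account. The calculation gives a reaction energy of 1.9 kcal/mol. The back reaction faces a reverse barrier of 63.4 kcal/mol above the product. In the forward direction the saddle point stands for a barrier above the separate reactants that comes to 65.3 kcal/mol. For that quantity, the blind forecast of 67.0 kcal/mol for the barrier came out 1.7 kcal/mol too high, which counts as a hit.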